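`CC(C)(C)[C@@H:1]1[CH2:2][N:3](C)[C:6]1=O`

A: Two ring bonds have to go. C1-C6 breaks, and C2-N3 breaks. The two bonds between them stay: C1-C2 rises to a double bond and N3-C6 rises to a double bond.

B: Show me the whole change with its labels.

A: `CC(C)(C)[C@@H:1]1[CH2:2][N:3](C)[C:6]1=O>>C[N:3]=[C:6]=O.CC(C)(C)[CH:1]=[CH2:2]`. The reactant `C[N:3]1[CH2:2][C@@H:1](C(C)(C)C)[C:6]1=O` is a four-membered ring holding a nitrogen atom and a carbonyl carbon. C1 carries the tert-butyl group, N3 carries a methyl group, and C6 carries the oxygen.

B: And what leaves the ring?

A: N3 and C6 depart as `CN=C=O`, while C1 and C2 depart as `C=CC(C)(C)C`. One molecule becomes two.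

B: Then the question is how high the saddle point lies. High above what, and in which kind of energy?

A: We fix that once: barriers are counted from the reactant at its lowest located minimum; unless something else is named they are given in electronic energy, in the gas phase, at ωB97M-V/def2-TZVP//B3LYP-D3(BJ)/def2-SVP.

B: Fine. What is the climb on that footing?

A: For this ring opening the calculation finds a barrier of 61.0 kcal/mol in electronic energy above the reactant at its lowest located minimum at ωB97M-V/def2-TZVP//B3LYP-D3(BJ)/def2-SVP in the gas phase.

B: The path itself ends in a minimum on the reactant side. What does that starting point give?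

A: The result is a barrier of 61.0 kcal/mol in electronic energy above the minimum at the reactant end of the path at ωB97M-V/def2-TZVP//B3LYP-D3(BJ)/def2-SVP in the gas phase.

B: Now the level. The geometries stay as they are; what do the other levels make of the same saddle point?

A: Side by side: keeping the structures of the saddle point and of the minima on both sides as B3LYP-D3(BJ)/def2-SVP gave them, the barrier in electronic energy above the reactant at its lowest located minimum in the gas phase is 59.6 kcal/mol at B3LYP-D3(BJ)/def2-SVP, 63.3 kcal/mol at M06-2X/6-31G(d), 61.1 kcal/mol at M06-2X/def2-TZVP and 61.0 kcal/mol at ωB97M-V/def2-TZVP.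

B: How does each compare with the geometry's own level?

A: With one basis, in electronic energy in the gas phase, the change from B3LYP-D3(BJ)/def2-SVP to M06-2X/6-31G(d)//B3LYP-D3(BJ)/def2-SVP raises the barrier, counted from the reactant at its lowest located minimum, by 3.7 kcal/mol.

B: And the same functional with the other basis?

A: There, in electronic energy in the gas phase, the change from B3LYP-D3(BJ)/def2-SVP to M06-2X/def2-TZVP//B3LYP-D3(BJ)/def2-SVP raises the barrier, counted from the reactant at its lowest located minimum, by 1.4 kcal/mol.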